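Which bonds change in this step, and what sits at the reacting atoms?

Let us begin with the groups, reading them off the drawing: `C=CC[N+:3](=[CH2:4])[O-:1].C[C:2](C(F)(F)F)=[CH2:9]>>C=CC[N:3]1[CH2:4][CH2:9][C@:2](C)(C(F)(F)F)[O:1]1`. Two molecules stand on the left. In one, N3 carries an allyl group and a positive formal charge; it is joined to O1, which carries a negative formal charge, and by a double bond to C4, a methylene end. In the other, C2 carries a methyl group and a trifluoromethyl group, and its double bond runs to C9, a second methylene end.

The step drawn here, read from left to right, is a 1,3-dipolar cycloaddition of a nitrone to an alkene.

The molecule with N3 is the nitrone, and the molecule with C2 is the alkene. One molecule stands on the right, with a ring of five atoms: N3, C4, C9, C2 and O1, in that order. Two bonds are new on the product side, C4-C9 and O1-C2. C4-N3 drops to a single bond, and C9-C2 drops to a single bond. The formal charges on N3 and O1 are gone. In the product, C2 is bonded to O1, C9, the methyl group and the trifluoromethyl group, and the drawing gives it a defined configuration.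

The comparison is of electronic energies in the gas phase; by reaction energy is meant the difference between the separate, relaxed molecules of the two sides; the two levels differ in how the energy is computed, not in the structures: the geometries are those of B3LYP-D3(BJ)/def2-SVP. The reaction energy of this step is -27.7 kcal/mol at B3LYP/def2-SVP, -34.9 kcal/mol at B3LYP-D3(BJ)/def2-SVP: the reaction energy shifts by -7.2 kcal/mol. In this class, with 482 steps counted, the median shift is -7.4 kcal/mol and eight of ten fall between -9.0 kcal/mol and -6.1 kcal/mol; this step, one of those counted, lies inside that span. Given a further step of the class, the class's rule gives that step's reaction energy at B3LYP-D3(BJ)/def2-SVP as the one at B3LYP/def2-SVP less 7.4 kcal/mol, allowing 1.6 kcal/mol, as far as that span reaches from the median; the margin tells how well the one level can stand in for the other in this class, not how accurate either is. Worked on this step, -27.7 kcal/mol less 7.4 kcal/mol makes -35.1 kcal/mol; the calculation at B3LYP-D3(BJ)/def2-SVP has -34.9 kcal/mol, 0.2 kcal/mol away, inside the margin.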